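`C/[N:2]=[C:1](\C)[O:8][c:9]1ccccc1[N+](=O)[O-]`

On the left-hand side a methyl group sits on N2, a second methyl group sits on C1, and O8 ties C1 to a benzene ring at C9, with a nitro group on the ring carbon next to C9: `C/[N:2]=[C:1](\C)[O:8][c:9]1ccccc1[N+](=O)[O-]>>C[N:2]([C:1](C)=[O:8])[c:9]1ccccc1[N+](=O)[O-]`. The step drawn here, read from left to right, is a Chapman rearrangement.

The molecule on the left is an aryl imidate. C1 bears its methyl group, a single bond to O8 and a double bond to N2. N2 bears its own methyl group and that double bond, and it has no bond to the ring. O8 is a bridge with two single bonds, one to C1 and one to C9. C9 is a ring carbon, and one of its two ring neighbours carries the nitro group. The four ring carbons that carry neither the bridge nor the nitro group each bear a hydrogen. The nitro group is drawn with a positive nitrogen and one negative oxygen, so the molecule has no net charge.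

Four bonds change, all among the atoms C1, N2, O8 and C9. The C9-N2 bond forms. The C9-O8 bond breaks. O8-C1 rises to a double bond, and C1-N2 drops to a single bond. Both methyl groups and the nitro group keep the atoms they are bonded to.

The molecule on the right is a tertiary amide built from the same atoms: its new bond joins the ring to N2, which now bears the methyl group, C1 and C9, and O8 is a carbonyl oxygen on C1.

Both barriers are electronic energies in the gas phase, counted from the reactant at its lowest located minimum, on geometries from B3LYP-D3(BJ)/def2-SVP. This step's barrier is 34.1 kcal/mol at M06-2X/def2-TZVP and 32.1 kcal/mol at ωB97M-V/def2-TZVP: it moves by -2.0 kcal/mol. Of its class 102 steps are computed alike: for them that move has a median of -3.0 kcal/mol, and eight of ten lie between -3.7 kcal/mol and -2.7 kcal/mol: this step lies over the upper end of that span. For a next step of this class computed alike: add the class's median to the barrier at M06-2X/def2-TZVP and allow for 0.7 kcal/mol: so near the sum came to the barrier at ωB97M-V/def2-TZVP in eight of ten or more of these steps. Tried on this step: 31.1 kcal/mol expected, 32.1 kcal/mol found at ωB97M-V/def2-TZVP: off by 1.0 kcal/mol, outside the allowance.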